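Start with `Br[C:1]#[N+:4][O-:8]`. Bromine sits on C1, C1 is bound to N4, and N4 carries O8, which gives a chain of three atoms with C1 and O8 at its two ends. Now take `CO[C:5]1=[CH:2]C(=O)CCC1`, a six-membered ring whose double bond joins C5 and C2. C5 bears the methoxy group and a ring methylene. C2 bears a hydrogen and stands next to the ketone carbon. Three methylene groups link that ketone carbon back to C5.

Which end of the chain meets which end of the double bond? Two bonds must form, and there are two ways to pair the ends. On path 1, C1-C5 forms and O8-C2 forms, giving `CO[C@@:5]12CCCC(=O)[C@@H:2]1[O:8][N:4]=[C:1]2Br`. On path 2, C1-C2 forms and O8-C5 forms, giving `CO[C@@:5]12CCCC(=O)[C@@H:2]1[C:1](Br)=[N:4][O:8]2`. Each product holds a new five-membered ring fused to the six-membered one, and C5-C2 drops to a single bond and C1-N4 to a double bond on both paths. At the transition state of each path the reacting atoms form a ring of five atoms.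

Which pairing should come with the lower barrier? The forecaster reasoned that bromine on C1 would make the dipole electrophilic. The forecaster argued that the filled orbital of the alkene should interact mainly with the empty orbital of the dipole. The forecaster expected the methoxy group to push the largest coefficient of that filled orbital onto C2. It expected the largest coefficient of the empty orbital on C1. The forecaster reasoned that matching these lobes would bond C1 to C2 and close O8 onto C5. It also expected C5 to be the electrophilic position that the oxygen end should seek. The forecaster judged that path 1 would be electronically mismatched. The forecaster expected that path 2 would have the lower barrier and guessed a size for the gap.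

For every figure from here on, energies are given in electronic energy at ωB97M-V/def2-TZVP//B3LYP-D3(BJ)/def2-SVP in the gas phase, unless something else is named, and a barrier is counted from the separated molecules. As to the two barriers, the blind forecast that path 2 would have the lower barrier holds: the barrier in electronic energy above the separated molecules at ωB97M-V/def2-TZVP//B3LYP-D3(BJ)/def2-SVP in the gas phase on path 1, 19.7 kcal/mol, is higher than that on path 2, 10.4 kcal/mol. The blind forecast of 4.0 kcal/mol for the gap by which path 2 would lie below the other, both barriers taken in electronic energy above the separated molecules at ωB97M-V/def2-TZVP//B3LYP-D3(BJ)/def2-SVP in the gas phase, came out 5.3 kcal/mol too small.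

How far have the new bonds come at each saddle point? For this question and the next, bond orders are Wiberg bond orders in the IAO basis and charges are IAO charges, at B3LYP-D3(BJ)/def2-SVP. In the calculation, C1-C5 has made 35% of its change in bond order at the transition state of path 1, and O8-C2 has made 26% of its change in bond order. Turning to the other pairing, C1-C2 has made 26% of its change in bond order at the transition state of path 2, and O8-C5 has made 16% of its change in bond order. Placed on the reaction path, the transition state is early in both paths.

What separates the two paths in energy? The barrier in electronic energy above the separated molecules at ωB97M-V/def2-TZVP//B3LYP-D3(BJ)/def2-SVP in the gas phase of path 2 lies 9.3 kcal/mol below that of path 1. Of the two pairings, path 2 is favoured over path 1, of the paths computed. The calculation offers a second view of the same two saddle points: the barrier in electronic energy above the separated molecules at B3LYP-D3(BJ)/def2-SVP in the gas phase on path 2, 5.3 kcal/mol, is lower than that on path 1, 14.2 kcal/mol. Each path also ends in its own product, and for these two the reaction energy in electronic energy between the separate, relaxed molecules of the two sides at ωB97M-V/def2-TZVP//B3LYP-D3(BJ)/def2-SVP in the gas phase on path 2, -51.5 kcal/mol, is lower than that on path 1, -42.4 kcal/mol.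

What do the reacting atoms carry at the two saddle points? The carbons of the double bond come to C5 with a charge of 0.22 e at the transition state of path 1 and C2 with a charge of -0.20 e. On the other path the same two carbons show C5 with a charge of 0.27 e at the transition state of path 2 and C2 with a charge of -0.26 e. Now take the bromine-bearing end of the chain: the charge on C1 at the transition state of path 2, -0.10 e, is more positive than that at the transition state of path 1, -0.14 e. At the oxygen end, the charge on O8 at the transition state of path 1, -0.28 e, is more positive than that at the transition state of path 2, -0.38 e.

Does the charge on O8 at the transition state go along with the barrier in this pair?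

In this pair the lower barrier in electronic energy above the separated molecules at ωB97M-V/def2-TZVP//B3LYP-D3(BJ)/def2-SVP in the gas phase goes with the more negative charge on O8 at the transition state.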